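What sits on the reacting atoms in `Cl[C:2]#[N+:6][O-:8].COC(=O)[C:7](Cl)=[CH2:3]>>COC(=O)[C@:7]1(Cl)[O:8][N:6]=[C:2](Cl)[CH2:3]1`: one chlorine on C2, a second chlorine and the methyl ester group on C7, and nothing but hydrogens on C3, a methylene end. The step drawn here, read from left to right, is a 1,3-dipolar cycloaddition of a nitrile oxide to an alkene.

The nitrile oxide, `[O-:8][N+:6]#[C:2]Cl`, is drawn as a three-atom unit: C2 is triple-bonded to N6, N6 has a formal positive charge, and O8 has a formal negative charge. The alkene, `[CH2:3]=[C:7](Cl)C(=O)OC`, has its double bond between C3 and C7, and the ester carbon is attached directly to C7. The product, `COC(=O)[C@@:7]1(Cl)[CH2:3][C:2](Cl)=[N:6][O:8]1`, is a five-membered ring made of O8, N6, C2, C3 and C7, and it has no formal charges.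

Two bonds form. The new bond C2-C3 joins the carbon end of the nitrile oxide to the methylene end of the alkene, and the new bond O8-C7 joins the oxygen end to the substituted alkene carbon. No pair of bonded atoms comes apart. C2-N6, triple on the left, is a double bond in the ring, and C3-C7 drops to a single bond. In the product, C2 holds its chlorine, and C7 bears four different groups: O8, C3, the chlorine and the ester carbon. The product is drawn with one configuration at C7.

Both levels are run on one set of geometries, from B3LYP-D3(BJ)/def2-SVP; all energies are electronic energies in the gas phase; reaction energies are differences between the separate, relaxed molecules of the two sides. This step's reaction energy is -46.5 kcal/mol at B3LYP/def2-SVP and -52.4 kcal/mol at B3LYP-D3(BJ)/def2-SVP; the shift is -5.9 kcal/mol. For this class (1,539 counted steps), shifts run from -8.8 kcal/mol to -5.9 kcal/mol in eight cases of ten, with a median of -7.3 kcal/mol; this step is among those counted and lies at the upper end of that span. For a further step in this class, its reaction energy at B3LYP/def2-SVP less 7.3 kcal/mol stands for the one at B3LYP-D3(BJ)/def2-SVP, with a margin of 1.5 kcal/mol, that span's farthest reach from its median; the margin tells how well the one level can stand in for the other in this class, not how accurate either is. For this step the rule yields -46.5 kcal/mol less 7.3 kcal/mol, that is -53.8 kcal/mol; at B3LYP-D3(BJ)/def2-SVP the calculation gives -52.4 kcal/mol, 1.4 kcal/mol away, inside the margin. This step's reaction energy is better taken from ωB97M-V/def2-TZVP, which on the same geometries gives -60.2 kcal/mol.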